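The bonds to be made and broken carry their labels in `CC(=O)OC[C:4](/[CH:5]=[N:9]/C)=[N+:1]=[N-:2]>>CC(=O)OC[c:4]1[cH:5][n:9](C)[n:2][n:1]1`. The step drawn here, read from left to right, is a ring closure of an alpha-diazoimine to a 1,2,3-triazole. The reactant is an open chain. C4 carries the diazo group, with N1 bonded to C4 and N2 at the far end of the group. C4 also carries C5 and a methylene group bearing an acetate ester. C5 has one hydrogen and a double bond to N9, and N9 bears a methyl group. In the drawing, N1 has a formal positive charge and N2 a formal negative charge. The product is a five-membered ring of C4, C5, N9, N2 and N1, drawn with formal charges on none of its atoms. N9-N2 is the one bond that forms, joining the end nitrogen of the diazo group to the imine nitrogen, and the drawing shows none that breaks. C5-C4 rises to a double bond, and N9-C5 and C4-N1 each drop to a single bond. Barriers are heights above the reactant at its lowest located minimum; the level is B3LYP-D3(BJ)/def2-SVP throughout, and the kind of energy is electronic; a solvent model enters by single points alone, on the geometries optimised in the gas phase. For this step the calculation gives a barrier of 8.3 kcal/mol in a conductor-like polarizable continuum model of acetonitrile and of 8.1 kcal/mol in the SMD (solvation model based on density) continuum model of acetonitrile: the change of model shifts the barrier by -0.2 kcal/mol. Among the steps counted for the class, 92 in all, the shifts centre on a median of -0.6 kcal/mol, with eight of ten inside -0.7 kcal/mol to -0.4 kcal/mol; this step is one of the counted; it lies above that span. With a further step of the class in view, the barrier in the SMD model of acetonitrile is estimated as the one in the conductor-like model of acetonitrile less 0.6 kcal/mol; that estimate has a margin of 0.2 kcal/mol, the span's greatest distance from the median; the margin is on the shift alone, not on how true either model is. Carried out on this step, the rule gives 8.3 kcal/mol less 0.6 kcal/mol, that is 7.7 kcal/mol, and the calculation in the SMD model of acetonitrile has 8.1 kcal/mol; the two lie 0.4 kcal/mol apart, outside the margin; had nothing been taken off, only 0.2 kcal/mol would lie between the two: this step is served better without the rule.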